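A: The forecaster had the drawn structures, the bonds that change, the level, the medium and the question. It had no number of the calculation. The step as drawn is `c1(nc2ncn(c2[c:2](n1)[Cl:7])Cc1ccc(cc1)CCl)N.[c:5]1([O-:1])ccccc1>>n1c(N)nc2c([c:2]1[O:1][c:5]1ccccc1)n(Cc1ccc(CCl)cc1)cn2.[Cl-:7]`.

B: What kind of step is that?

A: The drawing shows an attack of an anionic nucleophile at a halogen-bearing aromatic carbon.

B: Read the labels for me.

A: C2 is the ring carbon that bears Cl7 in the substrate. O1 is the anionic oxygen of the phenoxide, bonded to C5. C2-O1 forms and C2-Cl7 breaks. In the product O1 joins C2 to C5, and Cl7 stands apart as chloride.

B: What did the forecaster make of C2?

A: The forecaster reasoned that the ring nitrogens next to C2 and para to it would activate that carbon, since they could carry the negative charge.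

B: And what would work against that?

A: The forecaster thought the amino group and the imidazole ring would donate electrons into the same ring. It also judged phenoxide to be a rather weak nucleophile.

B: How did it get from there to a barrier?

A: The forecaster pictured the two partners as well bound to each other. It reasoned that reaching the saddle point would give up some of that binding, and it concluded that this loss should show in the barrier.

B: And the two bonds?

A: Chloride was thought to be a good leaving group, and any addition intermediate should be shallow or absent. The forecaster expected a single saddle point. It reasoned that the stabilised phenoxide should come close to C2 before Cl7 began to depart. There C2-O1 should be within bonding range but longer than a finished ether bond, and C2-Cl7 should be stretched.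

B: Now the calculation. What stands behind it?

A: Behind energies and coordinates stands a neural network potential named OrbMol v2. Energies are gas-phase electronic energy, counted from the partners' complex, unless said otherwise.

B: How high is the climb?

A: This step has a barrier that comes to 9.3 kcal/mol. The blind guess of 15.0 kcal/mol for the barrier lies 5.7 kcal/mol over the calculated value. The path was followed from one initial conformer.

B: And the energy of the whole step?

A: The computation returns a reaction energy that comes to -31.9 kcal/mol from one end of the path to the other, with the products still together as one complex.

B: On to the bonds. What do the orders mean here?

A: GFN2-xTB supplied the Wiberg bond orders and the charges. For the new bond, the product has C2-O1 at 1.34 Å in the path's last minimum. The transition state has C2-O1 with a bond order of 0.41 at the transition state and a C2-O1 distance of 1.88 Å in the transition state. The guess of 1.90 Å for C2-O1 is 0.02 Å longer than the calculated value.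

B: And C5-O1?

A: The transition state has C5-O1 with a bond order of 1.25.

B: Then the bond to chlorine.

A: The reactant has C2-Cl7 measuring 1.74 Å at the start of the path. The transition state has C2-Cl7 with a bond order of 0.86 at the saddle point and a C2-Cl7 distance of 1.80 Å in the transition state. The forecast of 2.05 Å for C2-Cl7 is 0.25 Å longer than the calculated value. The potential aims to copy ωB97M-V in def2-TZVPD. To agree with DFT on like steps, the energy of the saddle point was lowered by three tenths of a kcal/mol.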